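`C[N+:9](=[NH:1])[NH-:6].[CH:3]#[CH:5]`

Two bonds have to be made here, N1-C3 and N6-C5, and no bond has to break outright. Two drawn bonds change as well: N1-N9 drops to a single bond, and C3-C5 drops from a triple to a double bond. Those are the changes a chemist has to account for when drawing this ring closure.

The starting materials are `C[N+:9](=[NH:1])[NH-:6]` and `[CH:3]#[CH:5]`. The first is a chain of three nitrogens. N9 sits in the middle, carries the methyl group and a formal positive charge, and has a double bond to N1 and a single bond to N6, which carries the formal negative charge. The second is plain acetylene, with one hydrogen on each of C3 and C5. The product is `C[N:9]1[NH:1][CH:3]=[CH:5][NH:6]1`, a five-membered ring running N9, N1, C3, C5, N6 and back to N9, with the methyl group still on N9 and the formal charges gone. No group leaves and no hydrogen moves: every atom of both partners ends up in the product. So each end of the nitrogen chain has to reach one carbon of the triple bond, N1 going to C3 and N6 going to C5.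

Anyone planning to make this ring has plain questions. How high is the pass between the complex of the partners and the ring? Where along the path does it lie? Do the two new bonds change together or one after the other?

Two conventions come first: energies are given in electronic energy at B3LYP-D3(BJ)/def2-SVP in the gas phase, unless something else is named, and a barrier is counted from the complex of the two partners, and the bond orders are of Wiberg's kind, in the IAO basis.

Now walk along the path from the partners to the ring, keeping an eye on the two gaps that have to close. For those two gaps, at 4% of the stretch of the path in which the bonds change the electronic energy at B3LYP-D3(BJ)/def2-SVP in the gas phase is 4.6 kcal/mol above the complex of the two partners, with N1-C3 at 2.60 Å (bond order 0.07), N6-C5 at 2.52 Å (0.08).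

The next place to look is the top of the pass, where the reacting atoms form a ring of five atoms. Where does it lie? The transition state lies at 43% of the stretch of the path in which the bonds change, and judged by how far the bond changes have come, the transition state is early. How high is it? The climb to this saddle point comes out as a barrier of 13.9 kcal/mol in electronic energy above the complex of the two partners at B3LYP-D3(BJ)/def2-SVP in the gas phase. Beside it stands a barrier of 17.6 kcal/mol in electronic energy above the complex of the two partners at ωB97M-V/def2-TZVP//B3LYP-D3(BJ)/def2-SVP in the gas phase.

Now for the two new bonds at that same saddle point. N6-C5 and N1-C3 are about equally far along at the transition state. The same question can be put to the whole stretch, bond by bond: N1-C3 is half changed at 56% of the stretch of the path in which the bonds change, and N6-C5 is half changed at 53% of that stretch.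

Does the path stop at an intermediate on the way to the ring? The path runs in one stage.

The last place to look is the product end of the stretch, at the same two distances. How close are the new bonds there, and where does the energy stand against the complex? At 96% of the stretch of the path in which the bonds change the electronic energy at B3LYP-D3(BJ)/def2-SVP in the gas phase is 32.0 kcal/mol below the complex of the two partners, with N1-C3 at 1.65 Å (bond order 0.92), N6-C5 at 1.48 Å (1.05).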